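`C[C:7]1(C)[CH:3](O)[NH:9][CH2:5][CH2:8]1`

The reactant is a saturated five-membered ring of four carbons and one nitrogen, and each of its atoms can be described by what it carries. C3 bears a hydroxyl group and a hydrogen, and it sits between the quaternary carbon C7 and the ring nitrogen N9. C7 bears two methyl groups. N9 bears one hydrogen and links C3 to C5. C5 and C8 are plain methylene carbons joined to each other, and C8 closes the ring at C7.

The step as drawn is `C[C:7]1(C)[CH:3](O)[NH:9][CH2:5][CH2:8]1>>O[CH-:3][NH+:9]=[CH2:5].C[C:7](C)=[CH2:8]`.

Read from left to right, the ring opens at two places. C7-C3 breaks and C8-C5 breaks, so two bonds are lost and two fragments leave the ring. One fragment holds C7 and C8 with the two methyl groups still on C7, and C7-C8 rises to a double bond. The other fragment is an open chain of C3, N9 and C5 with the hydroxyl group still on C3. In that chain C5-N9 rises to a double bond, N9 carries a formal positive charge and C3 a formal negative one. Every atom of the ring carries a change in at least one of its bonds.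

The forecaster reasoned that this step should be the reverse of a dipolar cycloaddition of the three-atom fragment onto the alkene. It reasoned that such an addition should run strongly downhill over a low barrier, and that the reverse fragmentation would have to pay back two sigma bonds while gaining only one carbon-carbon pi bond and the charge-separated fragment. The forecaster judged the height of the barrier from that balance. The forecaster expected the two breaking bonds to differ. It reasoned that the lone pairs on nitrogen and oxygen would feed the developing anionic centre at C3 (a mistake, since lone-pair donation stabilises an electron-poor centre, not an anionic one), and that the methyl groups would stabilise the developing alkene terminus at C7. The forecaster mistakenly thought that C8-C5 would have none of that help, although C5 also sits next to the lone pair on N9, and from these premises it concluded that C7-C3 would stretch ahead of C8-C5. The forecaster assumed that the forward cycloaddition would have an early transition state, and it inferred that the fragmentation transition state should sit late on the path. It expected the whole process to pass through a single transition state in one continuous stage.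

The calculation can now speak to these points in turn, and two conventions govern its numbers. What follows is electronic energy at B3LYP-D3(BJ)/def2-SVP in the gas phase wherever nothing else is named, with each barrier counted from the minimum at the reactant end of the path. Bond orders are Wiberg bond orders in the IAO basis and charges are IAO charges.

In the ring, attention belongs on the two bonds that break: 23% into the stretch of the path in which the bonds change, the electronic energy at B3LYP-D3(BJ)/def2-SVP in the gas phase stands at 38.8 kcal/mol above the minimum at the reactant end of the path; C7-C3 is 1.98 Å long (bond order 0.72), C8-C5 is 1.93 Å long (0.82).

The saddle point is the next place to look, in the same two bonds: 70% into that stretch the energy stands at 68.1 kcal/mol; C7-C3 is 2.53 Å long (bond order 0.19), C8-C5 is 2.56 Å long (0.23).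

At 70% of that stretch the path is not yet at its end: the energy there lies 4.0 kcal/mol above the minimum at the product end of the path. The step as a whole carries a reaction energy in electronic energy between the minima at the two ends of the path at B3LYP-D3(BJ)/def2-SVP in the gas phase that comes to 64.1 kcal/mol.

How high is the saddle point? The climb comes out as a barrier of 68.1 kcal/mol in electronic energy above the minimum at the reactant end of the path at B3LYP-D3(BJ)/def2-SVP in the gas phase. Beside it stands a barrier of 79.4 kcal/mol in electronic energy above the minimum at the reactant end of the path at ωB97M-V/def2-TZVP//B3LYP-D3(BJ)/def2-SVP in the gas phase. The blind forecast of 54.0 kcal/mol for the barrier in electronic energy above the minimum at the reactant end of the path at B3LYP-D3(BJ)/def2-SVP in the gas phase came out 14.1 kcal/mol too low.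

Where on the path does the saddle point stand? The transition state lies at 70% of the stretch of the path in which the bonds change. Concerning its position, the blind forecast that the transition state would be late holds: judged by how far the bond changes have come, the transition state is late.

Do the two ring bonds change one after the other, or at one time? The midpoints of the two changes can be set side by side. C7-C3 is half changed at 46% of the stretch of the path in which the bonds change. C8-C5 is half changed at 49% of that stretch. At the transition state, C7-C3 and C8-C5 are about equally far along. The blind forecast that C7-C3 would change before C8-C5 along the path stays open: the calculation does not settle it.

For the form of the profile as a whole, the forecast that the path would run in one stage holds: the path has a single stage. On the same geometries the more reliable ωB97M-V/def2-TZVP gives this step a reaction energy of +74.7 kcal/mol.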